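Student: How high is the barrier for closing `C/[C:6](=[N:2]\O)[C:3](O)(O)[OH:9]` to `CC1(O)N(O)C1(O)O`, and what does the transition state look like?

Tutor: Let me start where a forecaster started who had only the two drawings and no number. The forecaster thought at once of what the product would cost. It reasoned that the double bond of the oxime would be given up for a ring of three atoms, and that the product should therefore lie above the reactant. The forecaster argued that pulling a carbon-oxygen single bond apart while bending the groups into a small ring should be expensive, with nothing around the molecule that could help. The two hydroxyl groups that stay on C3 were expected to steady positive character on that carbon as O9 leaves, and the forecaster judged that this would ease the climb only in part. From the energy of the product the forecaster inferred that the transition state should look like the product. It pictured the carbon-oxygen bond at C3 as already stretched, and it expected the new carbon-nitrogen bond to be on its way to closing the ring.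

Now let us read the drawings ourselves and then go through the calculation. In the labelled form the step is `C/[C:6](=[N:2]\O)[C:3](O)(O)[OH:9]>>C[C:6]1([OH:9])[N:2](O)[C:3]1(O)O`. C3 carries three hydroxyl groups, one of which holds O9, and C3 is joined to C6, the carbon of the oxime. C3-O9 breaks. C6-O9 forms, so the hydroxyl group moves over to the neighbouring carbon. C3-N2 forms, and with the link between C3 and C6 that is there from the start a ring of three atoms results. At the saddle point the reacting atoms C3, O9, C6 and N2 make up a ring of four atoms.

The first question is where the leaving hydroxyl group stands. The path starts from a C3-O9 distance of 1.42 Å at the reactant end of the path, and the optimised saddle point has a C3-O9 distance of 2.26 Å at the transition state. On this distance, the forecast of 1.98 Å for C3-O9 was 0.28 Å too short.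

Next comes the closure onto nitrogen. The same structure shows a C3-N2 distance of 2.26 Å, and the ring at the end of the step has a C3-N2 distance of 1.49 Å at the product end of the path. The blind forecast of 1.85 Å for C3-N2 at the transition state was 0.41 Å too short.

The third bond is the one that receives the hydroxyl group. For it, C6-O9 at the transition state, 1.68 Å, is shorter than C3-O9, 2.26 Å. The motion across the saddle point goes with a single imaginary frequency of 379i cm-1, and of the stretching of the three forming and breaking bonds in the imaginary mode, C6-O9 makes up 88%.

Lengths alone do not tell how far each bond has changed, and for that we turn to bond orders. A word on what they are: the bond orders are of Wiberg's kind, in the IAO basis and the charges are IAO charges, at B3LYP-D3(BJ)/def2-SVP. Bond by bond, C3-O9 has covered 87% of the way to its product bond order at the transition state, while C6-O9 has covered 51% of the way to its product bond order. For the ring closure, C3-N2 has covered 12% of the way to its product bond order. The oxime bond itself is found as C6-N2 with a bond order of 1.35. The overall measure is this: on average the three forming and breaking bonds stand at 50% of their change in bond order. That brings us to the position of the saddle point along the path, where the blind forecast that the transition state would be late does not hold: the saddle point is central.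

What remains is your question about the height. The convention comes before the numbers: barriers are counted from the minimum at the reactant end of the path; unless something else is named they are given in electronic energy, in the gas phase, at ωB97M-V/def2-TZVP//B3LYP-D3(BJ)/def2-SVP. Between the two ends the calculation gives a reaction energy in electronic energy between the minima at the two ends of the path at ωB97M-V/def2-TZVP//B3LYP-D3(BJ)/def2-SVP in the gas phase that comes to 23.0 kcal/mol. The climb to the saddle point is a barrier in electronic energy above the minimum at the reactant end of the path at ωB97M-V/def2-TZVP//B3LYP-D3(BJ)/def2-SVP in the gas phase that comes to 68.1 kcal/mol. As for the height, the blind forecast of 60.0 kcal/mol for the barrier in electronic energy above the minimum at the reactant end of the path at ωB97M-V/def2-TZVP//B3LYP-D3(BJ)/def2-SVP in the gas phase was 8.1 kcal/mol too low.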